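Study notes, one step, structures first: `CC(=O)[C:1](C)=[N+:9]=[N-:2].c1cc([C:8]#[CH:5])ccn1>>CC(=O)[C@@:1]1(C)[N:9]=[N:2][CH:5]=[C:8]1c1ccncc1`.

The forecaster thought the acetyl group would draw electron density off C1 and leave the diazo carbon a weaker nucleophile. The forecaster reasoned that this should raise the barrier compared with an unsubstituted diazoalkane. The pyridyl ring on C8 was expected to make the alkyne somewhat electron-poor and to extend the conjugation. That would partly make up for the weaker nucleophile. It concluded that the barrier should be typical of a deactivated diazo compound meeting a conjugated alkyne. The forecaster reasoned that the groups meeting at C1 and C8 would keep C1-C8 somewhat long. The forecaster judged that C1-C8 and N2-C5 would both stay far from their final lengths at the saddle point. It also expected the alkyne and the diazo unit to distort only modestly, and it concluded that the transition state would be early.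

Now back to what the drawing itself says.

As drawn, from left to right, this step is a 1,3-dipolar cycloaddition of a diazo compound to an alkyne.

Partner A is `CC(=O)[C:1](C)=[N+:9]=[N-:2]`, which bears C1, N2 and N9, and partner B is `[CH:5]#[C:8]c1ccncc1`, which bears C5 and C8. C1 carries the methyl group and the acetyl group, and it is bonded to N9, which is bonded to N2. C8 carries the pyridine ring, and C5 is the terminal alkyne carbon with its hydrogen. Two bonds form, C1-C8 and N2-C5, and they close a five-membered ring made of C1, N9, N2, C5 and C8. C1-N9 drops to a single bond, and C8-C5 goes from the drawn triple bond to a double bond. C1 ends up as a ring carbon that still carries both the acetyl group and the methyl group.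

So much for the drawing; now the path. The path has a single stage. How high is the climb to its saddle point? Barriers are counted from the separated molecules; unless something else is named they are given in electronic energy, in the gas phase, at ωB97M-V/def2-TZVP//B3LYP-D3(BJ)/def2-SVP. First comes a barrier of 12.0 kcal/mol in electronic energy above the separated molecules at B3LYP-D3(BJ)/def2-SVP in the gas phase. The figure to hold on to is a barrier of 16.3 kcal/mol in electronic energy above the separated molecules at ωB97M-V/def2-TZVP//B3LYP-D3(BJ)/def2-SVP in the gas phase. The blind forecast of 20.0 kcal/mol for the barrier in electronic energy above the separated molecules at ωB97M-V/def2-TZVP//B3LYP-D3(BJ)/def2-SVP in the gas phase was 3.7 kcal/mol too high. The other end of the step belongs in these notes too, and there the calculation has a -49.9 kcal/mol reaction energy in electronic energy between the separate, relaxed molecules of the two sides at ωB97M-V/def2-TZVP//B3LYP-D3(BJ)/def2-SVP in the gas phase.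

Next question: what does it cost to bend each partner into its shape at the saddle point? The electronic distortion energy of partner A at B3LYP-D3(BJ)/def2-SVP in the gas phase, 20.4 kcal/mol, is larger than that of partner B, 11.1 kcal/mol. Set against those two costs stands an electronic interaction energy of -19.4 kcal/mol between the two distorted partners at the transition state at B3LYP-D3(BJ)/def2-SVP in the gas phase. The frontier orbitals are worth a line of their own. Partner A has the HOMO of partner A at -6.5 eV at B3LYP-D3(BJ)/def2-SVP and the LUMO of partner A at -2.0 eV at B3LYP-D3(BJ)/def2-SVP. Partner B has the HOMO of partner B at -7.2 eV at B3LYP-D3(BJ)/def2-SVP and the LUMO of partner B at -1.7 eV at B3LYP-D3(BJ)/def2-SVP. Of the two pairings, the gap from the HOMO of partner A to the LUMO of partner B at B3LYP-D3(BJ)/def2-SVP, 4.8 eV, is smaller than the gap from the HOMO of partner B to the LUMO of partner A at B3LYP-D3(BJ)/def2-SVP, 5.2 eV.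

Now the geometry of the saddle point. This saddle point is s-trans, with the acetyl oxygen on the side of its bond to C1 away from the double bond C1-N9. Take the bond from the diazo carbon to the alkyne carbon that bears the pyridine ring: the optimised structure has C1-C8 at 2.36 Å at the transition state. The forecast of 2.25 Å for C1-C8 was 0.11 Å too short, which counts as a hit. For the bond from the end nitrogen to the terminal alkyne carbon, the computed structure has N2-C5 at 2.08 Å. The forecast of 2.45 Å for N2-C5 was 0.37 Å too long. For scale, the path ends with C1-C8 at 1.51 Å at the product end of the path and N2-C5 at 1.41 Å.

Lengths alone leave the electrons out, so charges and bond orders come next. Before those numbers, the convention: the bond orders are of Wiberg's kind, in the IAO basis and the charges are IAO charges, at B3LYP-D3(BJ)/def2-SVP. Charge flow is the quick look: partner A has given up 0.09 e of charge at the transition state, and partner B has taken up 0.09 e of charge at the transition state. One alkyne carbon has -0.03 e on C8 at the reactant end of the path, and the saddle point brings -0.06 e on C8 at the transition state. The other has -0.21 e on C5 at the reactant end of the path and -0.21 e on C5 at the transition state.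

Across the forming bonds, the bond order of C1-C8 at the transition state, 0.25, is smaller than that of N2-C5, 0.37. The bonds already present in the ring have their own numbers: the calculation shows C1-N9 with a bond order of 1.25 at the transition state, C8-C5 with a bond order of 2.45 and N9-N2 with a bond order of 2.24. How far have the forming bonds come? C1-C8 stands at 25% of its change in bond order, and N2-C5 stands at 32% of its change in bond order. On average the two forming bonds stand at 29% of their change in bond order. The calculation also attaches a synchronicity of 0.87 at the transition state. On to where the saddle point sits along the path. The blind forecast that the transition state would be early holds: the saddle point is early.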